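Two bonds form in `COC(=O)Oc1ccc([C:7]#[N+:3][S-:1])cc1.Br[C:2]#[CH:8]>>COC(=O)Oc1ccc(-[c:7]2[n:3][s:1][cH:8][c:2]2Br)cc1`: C7-C2 joins the carbon end of the dipole to the alkyne carbon that bears bromine, and S1-C8 joins the sulfur end to the alkyne carbon that bears hydrogen; no bond breaks as drawn. One partner is a nitrile sulfide, in which C7 is triple-bonded to N3, N3 carries the formal positive charge, and S1, bound to N3, carries the formal negative charge. C7 bears a benzene ring, and the ring position opposite C7 carries the oxygen of a methyl carbonate group. The other partner is bromoacetylene, a two-carbon alkyne with bromine on C2 and hydrogen on C8. C7-N3 and C2-C8, the two triple bonds of the reactants, become ring bonds of the product. The product is an isothiazole, with a new five-membered ring. In that ring C7 bears the substituted benzene ring, C2 the bromine and C8 the hydrogen, while N3 and S1 stand as neighbouring ring atoms.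

The numbers of 37 reactions of our own computing, each, as drawn, a 1,3-dipolar cycloaddition of a nitrile sulfide to an alkyne, stand together on a card (a summary in numbers, counted over reactions of one class) of this reaction's class; without exception they pair a nitrile sulfide with a terminal alkyne; of each the card counts the path that bonds the substituted carbon of the alkyne to the carbon end of the dipole. At ωB97M-V/def2-TZVP//B3LYP-D3(BJ)/def2-SVP in the gas phase, all energies are electronic; a barrier counts from the separated molecules. The barriers on the card centre on a median of 11.8 kcal/mol and, for eight of ten, stay between 10.7 kcal/mol and 12.5 kcal/mol. The card's test on itself: each member is left out in turn and given the median of the others; the mean absolute error is 0.6 kcal/mol, and 100% of the estimates lie within two kcal/mol. The estimate for this reaction is 11.8 kcal/mol: the median of the members beside it. The barrier that the calculation finds for this reaction is 11.2 kcal/mol. Against the card's middle eight tenths this barrier lies inside the span. The estimate is 0.6 kcal/mol too high; this miss is about as large as the card's mean error, 0.6 kcal/mol. At the saddle point, for C7-C2 the card's middle eight tenths run from 2.38 Å to 2.40 Å, the card's estimate is 2.38 Å, the calculated length 2.39 Å; for S1-C8 the card's middle eight tenths run from 2.66 Å to 2.68 Å, the card's estimate is 2.67 Å, the calculated length 2.66 Å.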